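Student: What would somebody guess for the saddle point of this rearrangement from the drawings alone, and what does the calculation give?

Tutor: The forecaster thought at once of a thermal sigmatropic shift of a diene. It pictured six carbon atoms passing their electrons round a ring. Let me put the structures beside that thought. The starting material is `C[Si](C)(C)[C@H:1]([CH2:5][CH:7]=[CH2:9])[CH:3]=[CH2:4]` and the product is `C[Si](C)(C)/[CH:1]=[CH:3]/[CH2:4][CH2:9][CH:7]=[CH2:5]`. In the drawings C5-C1 breaks and C9-C4 forms. C1-C3 rises to a double bond and C7-C5 rises to a double bond. C3-C4 drops to a single bond and C9-C7 drops to a single bond. The trimethylsilyl group stands on C1, which is an end of the bond that breaks. The six labelled atoms form the ring of the transition state, and its shape is a chair.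

Now the reasoning toward the guesses. The forecaster reasoned that silicon could stabilise partial radical or anionic character on the carbon next to it. It expected the allylic character growing at the silyl-bearing carbon to be eased as the old bond gives way. The barrier should therefore come out somewhat below what the forecaster would expect for the unsubstituted diene in a chair. On the lengths, the forecaster argued that the substituted end would let go more readily, so that the breaking bond should be the more stretched of the two. The new bond joins two unsubstituted terminal carbons, and the forecaster expected it to be the shorter contact at the saddle point. On the position, the forecaster judged that the step should release some energy, since the silicon would end on a more substituted alkene. It concluded that the transition state would be neither close to the reactant nor close to the product.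

Then the calculation. Start with geometry. The old bond begins with a C5-C1 distance of 1.55 Å at the reactant end of the path, and the new bond ends with a C9-C4 distance of 1.55 Å at the product end of the path. At the saddle point the calculation gives 2.14 Å for C9-C4 and 2.10 Å for C5-C1 at the transition state. As for the course of the reaction, the path has a single stage.

How far have the bonds changed there? A word on terms: by bond order is meant the Wiberg bond order in the IAO basis, by charge the IAO charge, at B3LYP-D3(BJ)/def2-SVP. The calculation gives C9-C4 with a bond order of 0.43 at the transition state and C5-C1 with a bond order of 0.47. Around the rest of the ring it gives C7-C5 with a bond order of 1.42, C1-C3 with a bond order of 1.40 and C9-C7 with a bond order of 1.47. The sixth bond appears as C3-C4 with a bond order of 1.48. As a measure of progress, on average the two forming and breaking bonds stand at 48% of their change in bond order. The calculation also gives a synchronicity of 0.92 at the transition state.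

The silyl-bearing carbon was at the heart of the forecaster's argument, and its charge can be looked at. The calculation gives C1 with a charge of -0.36 e at the reactant end of the path and then C1 with a charge of -0.39 e at the transition state.

Now the energies, with their convention stated once: what follows is electronic energy at ωB97M-V/def2-TZVP on geometries from B3LYP-D3(BJ)/def2-SVP in the gas phase wherever nothing else is named, with each barrier counted from the minimum at the reactant end of the path. The climb comes out as a barrier of 36.4 kcal/mol in electronic energy above the minimum at the reactant end of the path at ωB97M-V/def2-TZVP//B3LYP-D3(BJ)/def2-SVP in the gas phase. Across the whole step the calculation gives a reaction energy of -1.7 kcal/mol in electronic energy between the minima at the two ends of the path at ωB97M-V/def2-TZVP//B3LYP-D3(BJ)/def2-SVP in the gas phase.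

That leaves the guesses, one at a time. On the height of the climb, the blind forecast of 30.0 kcal/mol for the barrier in electronic energy above the minimum at the reactant end of the path at ωB97M-V/def2-TZVP//B3LYP-D3(BJ)/def2-SVP in the gas phase came out 6.4 kcal/mol too low. On the bond that forms, the blind forecast of 1.98 Å for C9-C4 at the transition state came out 0.16 Å too short. On the bond that breaks, the forecast of 2.10 Å for C5-C1 came out exactly right, which counts as a hit. On where the saddle point lies along the path, the blind forecast that the transition state would be central holds: the saddle point is central.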